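The trifluoroacetyl member is drawn as `C/[N:3]=[N+:6](\C)[N-:4]C(=O)C(F)(F)F.Cl[C:2]#[CH:8]>>C[N:3]1[N:6](C)[N:4](C(=O)C(F)(F)F)[C:2](Cl)=[CH:8]1`, and the phenyl member as `C/[N:3]=[N+:6](\C)[N-:4]c1ccccc1.Cl[C:2]#[CH:8]>>C[N:3]1[N:6](C)[N:4](c2ccccc2)[C:2](Cl)=[CH:8]1`.

Each of the two reactions drawn here, read from left to right, is a 1,3-dipolar cycloaddition of an azimine to an alkyne.

The single change between the two structures lies on N4 of the azimine: the trifluoroacetyl member carries a trifluoroacetyl group there, bonded through its carbonyl carbon, and the phenyl member carries a phenyl ring, bonded through a ring carbon. The rest of the azimine is common to both members. N3 bears a methyl group and is double-bonded to N6, N6 bears a second methyl group and the formal positive charge, and N4 bears the formal negative charge. The alkyne is the same molecule in both reactions, with a triple bond C8-C2, a chlorine on C2 and a hydrogen on C8. Two bonds form in each reaction, N3-C8 and N4-C2, and no bond breaks in the drawing. N3-N6 drops to a single bond, and C8-C2 becomes a double bond. The varied group stands directly on N4, an atom that receives one of the new bonds. Each product is a neutral five-membered ring of N3, N6, N4, C2 and C8, with methyl groups on N3 and N6, the varied group on N4, chlorine on C2 and hydrogen on C8.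

The zero of both barriers is the separated molecules; two barriers that lie 1.0 kcal/mol or less apart count as too close to call; electronic energy and the gas phase hold for every barrier here; both levels are asked on one set of geometries, optimised at B3LYP-D3(BJ)/def2-SVP.

The trifluoroacetyl member's barrier stands at 15.7 kcal/mol and the phenyl member's at 16.9 kcal/mol at M06-2X/def2-TZVP; the gap is 1.2 kcal/mol, and the lower barrier is the trifluoroacetyl member's.

At ωB97M-V/def2-TZVP one finds a barrier of 13.9 kcal/mol for the trifluoroacetyl member and of 15.7 kcal/mol for the phenyl member; the gap is 1.8 kcal/mol, and the lower barrier is the trifluoroacetyl member's.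

The change from M06-2X/def2-TZVP to ωB97M-V/def2-TZVP moves the trifluoroacetyl member's barrier by -1.8 kcal/mol and the phenyl member's by -1.2 kcal/mol; taken as the phenyl member's barrier less the trifluoroacetyl member's, the gap is +1.2 kcal/mol at M06-2X/def2-TZVP and +1.8 kcal/mol at ωB97M-V/def2-TZVP, a move of 0.6 kcal/mol.

Among 570 counted pairs that 377 reactions of the class form, a gap moves by 0.4 kcal/mol in the median where a barrier moves by 1.0 kcal/mol (sizes alone), and by 0.8 kcal/mol or less in eight pairs of ten; the order that is called at M06-2X/def2-TZVP, in 402 pairs, stands at ωB97M-V/def2-TZVP in 358, is turned round in none and is too close to call in 44; the count holds this pair too.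

With a further pair of the class in view, the gap at M06-2X/def2-TZVP carries over to ωB97M-V/def2-TZVP as it is, within 0.8 kcal/mol in eight cases of ten; a barrier by itself moves by 1.0 kcal/mol in the median, at least twice as far as a gap (0.4 kcal/mol); the 0.8 kcal/mol comes from the spread of the gaps' moves and holds nothing of the error of either level.

This pair's own move of the gap, 0.6 kcal/mol, lies within the 0.8 kcal/mol of eight in ten; the trifluoroacetyl member has the lower barrier at M06-2X/def2-TZVP and at ωB97M-V/def2-TZVP alike: the order holds.

How often such an estimate holds was counted on some computed cases of the class; for further cases it may hold less often.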